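`CS[C:3](=[S:7])[O:2][c:4]1ccccc1>>CS[C:3]([S:7][c:4]1ccccc1)=[O:2]`

`CS[C:3](=[S:7])[O:2][c:4]1ccc(C(F)F)cc1>>CS[C:3]([S:7][c:4]1ccc(C(F)F)cc1)=[O:2]`

The two reactions drawn here belong to one class: read from left to right, each is a 1,3 shift of an aryl group from oxygen to sulfur in O-aryl thiono compounds.

Both reactions share one reacting framework. The central carbon C3 carries three groups: a sulfur that bears a methyl group, a double bond to the second sulfur S7, and a single bond to the oxygen O2. O2 links C3 to C4, a carbon of a six-membered aromatic ring. The methyl-bearing sulfur keeps its two bonds from left to right. In both reactions the new bond C4-S7 forms and C4-O2 breaks. C3-S7 drops to a single bond, and O2-C3 rises to a double bond. The two members differ in one group on the ring. In the hydrogen member, every ring carbon apart from C4 bears a hydrogen. In the difluoromethyl member, the ring carbon para to C4 bears a difluoromethyl group in place of that hydrogen. This group sits three ring bonds from C4, so it stands on no atom that gains or loses a bond and on no neighbour of one. Each product has C3 doubly bonded to O2 and singly bonded to both sulfurs, with the ring now attached to S7 and the para substituent of each member in its original place.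

Both members' barriers are counted from the reactant at its lowest located minimum; gaps of 1.0 kcal/mol or less are left uncalled; no structure is optimised anew for either level: the geometries are those of B3LYP-D3(BJ)/def2-SVP; every barrier below is an electronic energy in the gas phase.

At B3LYP-D3(BJ)/def2-SVP the calculation gives 40.4 kcal/mol for the hydrogen member and 39.4 kcal/mol for the difluoromethyl member, a gap of 1.0 kcal/mol: too close to call.

At ωB97M-V/def2-TZVP, the hydrogen member has a barrier of 41.9 kcal/mol and the difluoromethyl member one of 40.5 kcal/mol: the two lie 1.4 kcal/mol apart, and the difluoromethyl member has the lower barrier.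

The change from B3LYP-D3(BJ)/def2-SVP to ωB97M-V/def2-TZVP moves the hydrogen member's barrier by +1.5 kcal/mol and the difluoromethyl member's by +1.1 kcal/mol: the gap (the difluoromethyl member's barrier less the hydrogen member's) goes from -1.0 kcal/mol to -1.4 kcal/mol and so moves by 0.4 kcal/mol.

Taking the counted pairs of the class together, 160 pairs of 145 reactions, by size, the median move is 1.7 kcal/mol for a barrier and 0.2 kcal/mol for a gap, and eight gaps of ten move by 0.4 kcal/mol or less; taken over the 41 pairs whose gap is called at B3LYP-D3(BJ)/def2-SVP: the same order at ωB97M-V/def2-TZVP in 33, the other order in none, too close to call in 8; the class's count takes in this pair too.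

Where a further pair of the class comes in, the gap at B3LYP-D3(BJ)/def2-SVP stands for the gap at ωB97M-V/def2-TZVP, give or take 0.4 kcal/mol in eight cases of ten; a single barrier is another matter: its median move, 1.7 kcal/mol, is at least twice the gap's, 0.2 kcal/mol; these numbers leave aside how near either level comes to the truth.

For this pair the gap's move is 0.4 kcal/mol: within the 0.4 kcal/mol that covers eight cases of ten; at B3LYP-D3(BJ)/def2-SVP the two are too close to call; at ωB97M-V/def2-TZVP the difluoromethyl member has the lower barrier.

How often such an estimate holds was counted on some computed cases of the class; for further cases it may hold less often.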